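On seeing `C=C(O)[NH:4][CH:1](C)[OH:6]`, the forecaster thought of an elimination in which both leaving atoms depart from one carbon. H1 and O6 both sit on C1 in the reactant, and in the products they belong to a water molecule, `[OH2:6]`. The other product is drawn as `C=C(O)/[NH+:4]=[C-:1]/C`, with a positive formal charge on N4 and a negative one on C1.

What has to happen to the bonds? C1-H1 breaks, C1-O6 breaks, and O6-H1 forms. The three reacting atoms C1, H1 and O6 form a ring of three atoms at the transition state.

What did the forecaster make of the carbon left behind? The forecaster reasoned that C1 would lose two partners and win none. It reasoned that only the lone pair of the neighbouring nitrogen could help such a carbon. The forecaster thought that the enol group on nitrogen would compete for that same lone pair, so that the help should be partial. The product was therefore expected to lie high in energy.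

What would that mean for the transition state? The forecaster pictured a hydrogen that would have to swing from carbon to an oxygen leaving the same carbon, through a badly bent arrangement. The forecaster argued that this geometry and the costly product should give a high barrier. It reasoned that the same two points should put the transition state late. The forecaster expected the carbon-oxygen bond to be largely severed there, and it expected the carbon-hydrogen bond to be clearly stretched.

Where do the atoms stand at the saddle point? The calculation starts from a C1-H1 distance of 1.11 Å at the reactant end of the path and a C1-O6 distance of 1.41 Å. At the top of the path it gives O6-H1 at 1.41 Å and C1-H1 at 1.18 Å and C1-O6 at 2.25 Å at the transition state.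

How far has each bond changed? For what comes now, the charges are IAO charges and the bond orders are of Wiberg's kind, in the IAO basis, at B3LYP-D3(BJ)/def2-SVP. The calculation finds that C1-O6 has made 63% of its change in bond order at the transition state, whereas C1-H1 has made 30% of its change in bond order. For the new bond, O6-H1 has made 30% of its change in bond order. The calculation also gives a C1-N4 bond order of 1.46. According to the calculation, on average the three forming and breaking bonds stand at 41% of their change in bond order.

How high is the climb? A convention comes before the energies: unless something else is named, an energy here is an electronic energy at M06-2X/def2-TZVP on geometries from B3LYP-D3(BJ)/def2-SVP in the gas phase, and a barrier is counted from the minimum at the reactant end of the path. The calculation gives a barrier of 66.4 kcal/mol in electronic energy above the minimum at the reactant end of the path at M06-2X/def2-TZVP//B3LYP-D3(BJ)/def2-SVP in the gas phase. Across the whole step it gives a reaction energy of 44.9 kcal/mol in electronic energy between the minima at the two ends of the path at M06-2X/def2-TZVP//B3LYP-D3(BJ)/def2-SVP in the gas phase.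

What became of the guesses? On the height of the climb, the blind forecast of 68.0 kcal/mol for the barrier in electronic energy above the minimum at the reactant end of the path at M06-2X/def2-TZVP//B3LYP-D3(BJ)/def2-SVP in the gas phase came out 1.6 kcal/mol too high, which counts as a hit. On the bond from carbon to hydrogen, the blind forecast of 1.40 Å for C1-H1 at the transition state came out 0.22 Å too long. On the bond from carbon to oxygen, the forecast of 1.95 Å for C1-O6 came out 0.30 Å too short. On the place of the saddle point along the path, the blind forecast that the transition state would be late does not hold: this is a central transition state.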